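`O=[C:9]=[CH:4]C(F)(F)F.FC(F)(F)c1cccc([CH:7]=[O:8])c1`

On the ketene side of the drawing, C4 carries a trifluoromethyl group and a hydrogen and is doubly bonded to C9, which also bears the ketene oxygen. On the aldehyde side, C7 carries a hydrogen and an aryl ring with a trifluoromethyl group in the meta position, and it is doubly bonded to O8. The reaction as drawn is `O=[C:9]=[CH:4]C(F)(F)F.FC(F)(F)c1cccc([CH:7]=[O:8])c1>>O=[C:9]1[C@H:4](C(F)(F)F)[C@@H:7](c2cccc(C(F)(F)F)c2)[O:8]1`. As drawn, from left to right, this step is a [2+2] cycloaddition of a ketene with a carbonyl compound to a beta-lactone. C9-O8 forms and joins the central ketene carbon to the aldehyde oxygen, and C4-C7 forms between the two substituted carbons. C4-C9 drops to a single bond, and C7-O8 drops to a single bond. The ring of the drawn lactone has four members.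

From these structures the forecaster reasoned that C9 should be strongly electrophilic. It thought the trifluoromethyl group on C4 would make C9 more so. The forecaster expected the lone pair of O8 to attack C9 as the first event. It thought the trifluoromethyl group on the aryl ring would make O8 less nucleophilic and C7 more electrophilic. C4 was then expected to swing onto C7 and close the ring, so the forecaster concluded that C9-O8 would change before C4-C7. The path should then run in two stages through a single barrier. The forecaster pictured the transition state near the middle of the path. It argued that distortion of both partners and the loss of cumulene conjugation would fix the height of the barrier, and that a poorly nucleophilic aryl aldehyde would not help.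

The level is B3LYP-D3(BJ)/def2-SVP in the gas phase and the energies are given in electronic energy, unless something else is named; a barrier is counted from the complex of the two partners. By bond order is meant the Wiberg bond order in the IAO basis. The bonds to watch are C4-C7 and C9-O8. At 2% of the stretch of the path in which the bonds change the electronic energy at B3LYP-D3(BJ)/def2-SVP in the gas phase is 14.2 kcal/mol above the complex of the two partners, with C4-C7 at 2.73 Å (bond order 0.03), C9-O8 at 2.16 Å (0.12). Where does the transition state lie? The transition state comes at 40% of the stretch of the path in which the bonds change. For C4-C7 and C9-O8 there, at 40% of the stretch of the path in which the bonds change the electronic energy at B3LYP-D3(BJ)/def2-SVP in the gas phase is 24.1 kcal/mol above the complex of the two partners, with C4-C7 at 2.40 Å (bond order 0.30), C9-O8 at 1.57 Å (0.65). At 40% of that stretch the path is not yet at its end: the energy there lies 45.5 kcal/mol above the minimum at the product end of the path. The step has a reaction energy of -21.4 kcal/mol in electronic energy between the minima at the two ends of the path at B3LYP-D3(BJ)/def2-SVP in the gas phase.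

How high is the barrier? The calculation gives a 27.8 kcal/mol barrier in electronic energy above the complex of the two partners at ωB97M-V/def2-TZVP//B3LYP-D3(BJ)/def2-SVP in the gas phase, next to a 24.1 kcal/mol barrier in electronic energy above the complex of the two partners at B3LYP-D3(BJ)/def2-SVP in the gas phase. The blind forecast of 28.0 kcal/mol for the barrier in electronic energy above the complex of the two partners at B3LYP-D3(BJ)/def2-SVP in the gas phase came out 3.9 kcal/mol too high. For the place of the saddle point, the blind forecast that the transition state would be central holds: the two forming bonds have made 46% of their change in bond order at the transition state, on average: by that measure (under 40% early, over 60% late) it is central; where it lies on the way, in per cent of the stretch, is another measure. The blind forecast that the path would run in two stages does not hold: the path runs in one stage. Turning to the two forming bonds at the saddle point, at the transition state, C9-O8 is further along than C4-C7. Across the stretch, C9-O8 is half changed at 34% of the stretch of the path in which the bonds change, and C4-C7 is half changed at 54% of that stretch. Do C9-O8 and C4-C7 change together or one after the other? The blind forecast that C9-O8 would change before C4-C7 along the path has the numbers leaning in its favour: they put C9-O8 ahead, though not by enough on every measure for a firm call.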